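Which bonds are made and broken, by atom label, in the step `CC(C)(C)[C:1]1=[CH:6][CH2:4][N:9]=[N:3][CH2:5]1>>CC(C)(C)[C:1]([CH:6]=[CH2:4])=[CH2:5].[N:9]#[N:3]`, and what is its barrier? As drawn, from left to right, this step is a retro-Diels-Alder loss of dinitrogen from a 3,6-dihydropyridazine to a diene.

The bonds to be broken are C4-N9 and C5-N3, the two ring bonds that join carbon to nitrogen. No new bond forms between atoms that are unbonded in the reactant; every other change is one of order, along a bond already present. C4-C6 rises to a double bond. C1-C5 rises to a double bond. C6-C1 drops to a single bond. N3-N9 rises to a triple bond.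

The reactant `CC(C)(C)[C:1]1=[CH:6][CH2:4][N:9]=[N:3][CH2:5]1` is a six-membered ring of four carbon atoms and two nitrogen atoms, and going round it one meets C1, C6, C4, N9, N3 and C5. It holds two double bonds, one between C1 and C6 and one between N9 and N3. C1 carries the tert-butyl group and no hydrogen, and none of the bonds of that group changes. C6 bears one hydrogen. C4 and C5 are methylene groups, C4 bonded to N9 and C5 bonded to N3. The two nitrogen atoms bear no hydrogen.

The ring opens into two molecules. One is `[CH2:4]=[CH:6][C:1](=[CH2:5])C(C)(C)C`, an open chain running C4, C6, C1, C5, with a methylene end at C4 and another at C5 and the tert-butyl group on C1. The other is `[N:9]#[N:3]`, which holds N3 and N9 and nothing else.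

Barriers from the reactant at its lowest located minimum, in electronic energy, in the gas phase, on geometries optimised at B3LYP-D3(BJ)/def2-SVP. At M06-2X/def2-TZVP this step's barrier is 13.4 kcal/mol, at ωB97M-V/def2-TZVP 14.5 kcal/mol: a move by +1.1 kcal/mol. In its class, 326 steps computed alike, the same change comes to +1.1 kcal/mol in the median and to between +0.9 kcal/mol and +1.5 kcal/mol in eight of ten: this step lies inside that span. For a next step of this class computed alike: add the class's median to the barrier at M06-2X/def2-TZVP and allow for 0.4 kcal/mol: so near the sum came to the barrier at ωB97M-V/def2-TZVP in eight of ten or more of these steps. For this step too the sum came within the allowance: 14.5 kcal/mol, 0.0 kcal/mol from its barrier at ωB97M-V/def2-TZVP.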